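The forecaster's first thought on seeing the two structures was that the five-membered ring should be reluctant to give up its stabilisation. The step in question is `o1[cH:4][cH:5][cH:7][cH:9]1.N#C/[CH:8]=[CH:2]/C(F)(F)F>>N#C[C@@H:8]1[C@@H:4]2O[C@@H:9]([CH:7]=[CH:5]2)[C@H:2]1C(F)(F)F`. As drawn, from left to right, this step is a Diels-Alder reaction. Partner A is `[cH:7]1[cH:5][cH:4]o[cH:9]1`, which bears C4, C5, C7 and C9, and partner B is `N#C/[CH:8]=[CH:2]/C(F)(F)F`, which bears C2 and C8.

What can be read off the drawing before anything else? C4 and C9 are the two ring carbons bonded to the oxygen, C8 carries the cyano group and C2 carries the trifluoromethyl group. Two bonds form, C4-C8 and C9-C2, and the oxygen ends up as a bridge across a new carbocycle. C5-C7 rises to a double bond, and C4-C5, C7-C9 and C8-C2 drop to single bonds.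

What would somebody with only these drawings say about the height of the climb? The forecaster reasoned that the reluctance of the ring would put the barrier above that of an ordinary activated diene. It also reasoned that the two acceptor groups would bring the barrier down again. And the two new bonds, would they be equally long at the saddle point? The forecaster argued that the cyano group would pull electron density onto C8, so C9-C2 should be the shorter of the two. The forecaster thought that the inductive pull of the trifluoromethyl group on C2 would offset this in part, and that the difference should stay moderate. The forecaster concluded that both bonds would still be long at the saddle point and that the transition state would be central.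

Now the calculation, and first the question of whether a genuine saddle point exists at all. This exo transition state, with its ring of six reacting atoms, has a single imaginary frequency of 478i cm-1. Before any height can mean something, its footing has to be fixed: barriers are counted from the separated molecules; unless something else is named they are given in electronic energy, in the gas phase, at ωB97M-V/def2-TZVP//B3LYP-D3(BJ)/def2-SVP. A first estimate comes as a barrier of 11.4 kcal/mol in electronic energy above the separated molecules at B3LYP-D3(BJ)/def2-SVP in the gas phase. What goes into that climb? The 20.8 kcal/mol of electronic energy to distort partner A, the 16.9 kcal/mol of electronic energy to distort partner B and the electronic interaction energy of -26.3 kcal/mol between them add up to the barrier of 11.4 kcal/mol in electronic energy above the separated molecules at B3LYP-D3(BJ)/def2-SVP in the gas phase. The climb to carry forward is a barrier of 14.7 kcal/mol in electronic energy above the separated molecules at ωB97M-V/def2-TZVP//B3LYP-D3(BJ)/def2-SVP in the gas phase. The blind forecast of 19.0 kcal/mol for the barrier in electronic energy above the separated molecules at ωB97M-V/def2-TZVP//B3LYP-D3(BJ)/def2-SVP in the gas phase lies 4.3 kcal/mol over the calculated value. What of the overall balance of the step? The calculation has a reaction energy of -16.4 kcal/mol in electronic energy between the separate, relaxed molecules of the two sides at ωB97M-V/def2-TZVP//B3LYP-D3(BJ)/def2-SVP in the gas phase.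

Next come the lengths, taken one bond at a time. The optimised structure has C4-C8 at 2.29 Å at the transition state. The forecast of 2.35 Å for C4-C8 is 0.06 Å longer than the calculated value and counts as a hit. The second forming bond stands at C9-C2 at 1.97 Å. The forecast of 2.15 Å for C9-C2 is 0.18 Å longer than the calculated value. For scale, the path ends with C4-C8 at 1.59 Å at the product end of the path and C9-C2 at 1.57 Å.

Lengths alone leave open how the electrons have moved, and two terms need fixing for that: by bond order is meant the Wiberg bond order in the IAO basis, by charge the IAO charge, at B3LYP-D3(BJ)/def2-SVP. Which pair of frontier orbitals faces the smaller distance? The gap from the HOMO of partner B to the LUMO of partner A at B3LYP-D3(BJ)/def2-SVP, 8.9 eV, is larger than the gap from the HOMO of partner A to the LUMO of partner B at B3LYP-D3(BJ)/def2-SVP, 3.8 eV. What has passed between the molecules at the saddle point? Partner A has given up 0.24 e of charge at the transition state, and partner B has taken up 0.24 e of charge at the transition state. Inside the old ring the calculation shows a bond order of 1.57 for C5-C7 at the transition state, a bond order of 1.30 for C4-C5 and a bond order of 1.23 for C7-C9. The old double bond of the other molecule has a bond order of 1.33 for C8-C2.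

How far, then, have the new bonds come? They carry a bond order of 0.34 for C4-C8 and a bond order of 0.52 for C9-C2. C4-C8 has made 37% of its change in bond order, and C9-C2 has made 55% of its change in bond order. The two forming bonds have made 46% of their change in bond order on average. The blind forecast that the transition state would be central holds: the saddle point is central.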